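The forecaster could see the two reactants, `C/[CH:8]=[CH:5]\N` and `[H]/N=[C:3](/C)[NH2:6]`, the product `[H]/N=[C:3](\C)[C@H:5](N)[C@H:8](C)[NH2:6]`, and the list of bonds that change; it could see no number of the calculation. As drawn, C3-C5 forms and N6-C8 forms, while C3-N6 breaks. The carbon-carbon double bond C5-C8 of the reactant drops to a single bond in the product. The four reacting atoms C3, N6, C8 and C5 make up a ring of four atoms at the transition state, and no hydrogen changes its place between the two sides. The imine double bond at C3 is drawn on both sides.

The forecaster reasoned that the two ends of a single bond adding to an alkene within so small a ring would find poor orbital overlap. It therefore expected a barrier above what a polar alternative in several steps would show. The forecaster mistakenly thought that the amino group on C5 polarises the alkene in the sense that suits the given regiochemistry (in fact it makes C8 the nucleophilic end, which would pair with the electrophilic C3 rather than with N6), and on that premise it thought that some charge separation should take a part of the cost away. The forecaster judged the methyl groups to matter little for the height. The forecaster argued that the bonds made and the bonds undone should roughly balance in energy, so that neither side would pull the transition state toward itself. It concluded that the transition state should be central. For the geometry it expected the new carbon-carbon contact C3-C5 to be long for a bond, and it expected C3-N6 to be clearly stretched beyond its resting length.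

The geometry of the saddle point comes first. The calculation gives C3-C5 at 1.88 Å and N6-C8 at 1.95 Å and C3-N6 at 1.52 Å at the transition state. Within the ring, C3-N6 at the transition state, 1.52 Å, is shorter than N6-C8, 1.95 Å. For the electronic side of the same picture a definition is needed: by bond order is meant the Wiberg bond order in the IAO basis, by charge the IAO charge, at B3LYP-D3(BJ)/def2-SVP on the data set's geometries. The calculation then gives a bond order of 0.54 for C3-C5 at the transition state, a bond order of 0.46 for N6-C8 and a bond order of 0.87 for C3-N6. The former double bond shows a bond order of 1.18 for C5-C8. On how far each bond has changed: C3-C5 has made 56% of its change in bond order, and N6-C8 has made 46% of its change in bond order. For the bond that breaks, C3-N6 has made 25% of its change in bond order. Over the set, the three forming and breaking bonds have made 42% of their change in bond order on average. The charges on the ring atoms are C3 with a charge of 0.25 e, N6 with a charge of -0.41 e and C5 with a charge of -0.13 e.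

The next question is how high this saddle point stands. On the convention of the energies: what follows is electronic energy at B3LYP-D3/TZVP in the gas phase wherever nothing else is named, with each barrier counted from the separate reactants, each as the data set optimised it on its own. Bond orders and charges are ours, at B3LYP-D3(BJ)/def2-SVP on the geometries of the RGD1 data set; the energies are that set's own, at B3LYP-D3/TZVP; the set assigned the saddle point to this reaction with a trained classifier, and it reports no path followed from it at a DFT level. The calculation gives a barrier in electronic energy at B3LYP-D3/TZVP in the gas phase (above the separate reactants, each as the data set optimised it on its own) that comes to 69.3 kcal/mol. Between the two sides it gives a reaction energy in electronic energy at B3LYP-D3/TZVP in the gas phase (between the molecules of the two sides, each as the data set optimised it on its own) that comes to -4.8 kcal/mol. For the back reaction it gives a reverse barrier in electronic energy at B3LYP-D3/TZVP in the gas phase (above the product as the data set optimised it on its own) that comes to 74.1 kcal/mol.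

The verdicts are taken item by item. On the height: the blind forecast of 55.0 kcal/mol for the barrier in electronic energy at B3LYP-D3/TZVP in the gas phase (above the separate reactants, each as the data set optimised it on its own) was 14.3 kcal/mol too low. On the look of the transition state: the blind forecast that the transition state would be central holds: this is a central transition state. On the forming carbon-carbon bond: the blind forecast of 2.15 Å for C3-C5 at the transition state was 0.27 Å too long. On the breaking carbon-nitrogen bond: the forecast of 1.90 Å for C3-N6 was 0.38 Å too long.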